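`C1CC1/[CH:9]=[S+:7]/[O-:6].C[C:2]#[C:3]c1ccoc1`

Two new bonds have to form here, one from C9 and one from O6, and both end on the carbons of the triple bond C2-C3. `C1CC1/[CH:9]=[S+:7]/[O-:6]` brings the chain C9, S7, O6, with the cyclopropyl group on C9 and a formal positive charge on S7 beside a formal negative charge on O6. `C[C:2]#[C:3]c1ccoc1` brings C2, which carries the methyl group, and C3, which carries the furan ring. In the same step that closes the two new bonds, C9-S7 drops to a single bond and C2-C3 drops to a double bond.

Two pairings are open. On path 2, C9-C3 forms and O6-C2 forms: `C1CC1/[CH:9]=[S+:7]/[O-:6].C[C:2]#[C:3]c1ccoc1>>C[C:2]1=[C:3](c2ccoc2)[C@@H:9](C2CC2)[S:7][O:6]1`. The ring runs C9, S7, O6, C2, C3, which places the methyl group on the carbon next to O6 and the furan ring on the carbon next to C9. On path 1, C9-C2 forms and O6-C3 forms: `C1CC1/[CH:9]=[S+:7]/[O-:6].C[C:2]#[C:3]c1ccoc1>>C[C:2]1=[C:3](c2ccoc2)[O:6][S:7][C@@H:9]1C1CC1`. Here the ring runs C9, S7, O6, C3, C2, with the furan ring on the carbon next to O6 and the methyl group on the carbon next to C9. Both products are five-membered rings with S7 bonded to O6 and to C9, and they differ only in the placing of these two groups.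

Which pairing comes with which barrier, and what separates the two transition states? Both questions start from one shape: at the transition state of each path the reacting atoms form a ring of five atoms, C9, S7, O6 and the two carbons of the triple bond.

How high is each barrier? The convention comes in here: the level is ωB97M-V/def2-TZVP//B3LYP-D3(BJ)/def2-SVP in the gas phase and the energies are given in electronic energy, unless something else is named; a barrier is counted from the separated molecules. Path 1 and path 2 start from the same two molecules, and from path 1 to path 2 the barrier in electronic energy above the separated molecules at ωB97M-V/def2-TZVP//B3LYP-D3(BJ)/def2-SVP in the gas phase goes down by 2.0 kcal/mol, from 24.0 kcal/mol to 22.0 kcal/mol. Path 2 is favoured over path 1, of the paths computed.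

What do the two rings come to, measured against the starting molecules? The reaction energy in electronic energy between the separate, relaxed molecules of the two sides at ωB97M-V/def2-TZVP//B3LYP-D3(BJ)/def2-SVP in the gas phase on path 1, -49.9 kcal/mol, is higher than that on path 2, -51.8 kcal/mol.

How far has each path come at its saddle point? For the quantities that answer this, charges are IAO charges and bond orders are Wiberg bond orders in the IAO basis, at B3LYP-D3(BJ)/def2-SVP. In the calculation, the transition state is early in both paths.

Do the two new bonds of a path keep pace with each other? The synchronicity at the transition state of path 2, 0.99, is larger than that at the transition state of path 1, 0.83. For the bonds of path 2, C9-C3 and O6-C2 are about equally far along at the transition state of path 2.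

Does the overall progress, or the charge at the ends of the chain, separate the paths? The two paths are about the same in the mean share of their change in bond order that the two forming bonds have made, the charge on C9 and the charge on O6, all at the transition state.

What then of the carbons of the triple bond, taking the partner of C9 and then the partner of O6? Path 2 has C3 with a charge of -0.12 e at the transition state of path 2 and C2 with a charge of 0.08 e. Path 1 has C2 with a charge of -0.08 e at the transition state of path 1 and C3 with a charge of 0.03 e.

One comparison remains for the barriers. The barrier in electronic energy above the separated molecules at B3LYP-D3(BJ)/def2-SVP in the gas phase on path 2, 12.0 kcal/mol, is lower than that on path 1, 14.0 kcal/mol.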